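Start at the reactant end of the path, before any bond has started to change. Two intact molecules stand there, the azine `Cc1nccnn1` and the alkene `C=CSC`, and the step that joins them is `C[c:11]1[n:6][cH:3][cH:1][n:7][n:2]1.CS[CH:10]=[CH2:5]>>CS[C@@H:10]1[C@:11]2(C)[N:6]=[CH:3][C@@H:1]([N:7]=[N:2]2)[CH2:5]1`. The step drawn here, read from left to right, is a Diels-Alder reaction of an azine with an alkene.

What are the two partners, atom by atom? The azine is a six-membered ring of three carbons and three nitrogens, closed in the order C11, N6, C3, C1, N7, N2. The alkene has a double bond between C10 and C5.

Which atoms become bonded? C11-C10 forms, and C1-C5 forms. These are the two new bonds of the step, both between carbons. In the ring, C11 and C1 stand across from each other: N2 and N7 lie between them on one side, N6 and C3 on the other. No bond breaks in this step.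

What do the reacting atoms carry? C11 bears the methyl group, and its ring neighbours are the two nitrogens N2 and N6. C1 bears one hydrogen, and its ring neighbours are N7 and C3. C10 bears the methylthio group, attached through sulfur, and one hydrogen. C5 is the methylene end of the alkene, with two hydrogens. The new bond C11-C10 thus joins the ring carbon with the methyl group to the alkene carbon with the sulfur.

What happens to the remaining bonds among these atoms? Four ring bonds drop to single bonds: C11-N2, C11-N6, N7-C1 and C3-C1. N2-N7 rises to a double bond, and N6-C3 rises to a double bond. C10-C5 drops to a single bond.

What stands at the other end of the path? The product is `CS[C@H:10]1[CH2:5][C@H:1]2[CH:3]=[N:6][C@:11]1(C)[N:2]=[N:7]2`, a bicyclic molecule. C11 and C1 are its bridgeheads, and three bridges of two atoms each link them: N2 and N7, N6 and C3, C10 and C5. The methyl group stays on C11, and the methylthio group stays on C10.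

Energies are electronic, at B3LYP-D3(BJ)/def2-SVP in the gas phase, counted from the complex of the two partners; how far a bond has come means the share made of its change in Wiberg bond order between the path's two ends. 25.7 kcal/mol is the barrier, -4.6 kcal/mol the reaction energy. The saddle point has C11-C10 at 2.36 Å (bond order 0.29) and C1-C5 at 1.96 Å (bond order 0.51). The 210 steps of its class, computed alike, have a median of 42% for how far the two forming bonds have come at the saddle point, and eight of ten lie between 39% and 44%; here it is 42% on the mean: this step lies inside that span. Of these steps the half with a reaction energy of -7.0 kcal/mol or under has its saddle points at a median of 41%, the other half at 43%: in this class the bonds have come less far at the saddle points of the more downhill steps; this step is of the less downhill half. Over 87 classes computed alike the classes' saddle points lie at a median of 27% in the most downhill third of the classes, by their median reaction energies (-107.9 kcal/mol to -31.5 kcal/mol), of 39% in the middle third and of 51% in the third at the uphill end (-9.5 kcal/mol to +39.7 kcal/mol); this step's class, at -7.0 kcal/mol, stands in the last third; for related steps textbooks know this direction, the more downhill the earlier the saddle point, as the Hammond postulate. Within 3 points of the median of this step's class: there lie eight of ten or more of its steps, and so much a next step of the class has to allow for; less far the more downhill that next step is. On the same geometries the more reliable ωB97M-V/def2-TZVP gives this step a reaction energy of -10.6 kcal/mol. At ωB97M-V/def2-TZVP the median reaction energy for this step's class would be about -13 kcal/mol in place of -7.0 kcal/mol.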